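Question: for the rearrangement `C/[CH:9]=[CH:6]/[CH2:1][O:10][c:4]1cc[c:7](C#N)[cH:8][cH:11]1>>C[C@@H:9]([CH:6]=[CH2:1])[C@H:11]1[C:4](=[O:10])C=C[C:7](C#N)=[CH:8]1`, how does the computed barrier differ from one level of theory to another when the geometries are kept as they were optimised?

Start with the drawn structures. In the reactant `C/[CH:9]=[CH:6]/[CH2:1][O:10][c:4]1cc[c:7](C#N)[cH:8][cH:11]1` the oxygen O10 links the ring carbon C4 to the methylene carbon C1. C1 is joined to C6, and C6 is double-bonded to C9, which bears a methyl group. In the six-membered carbon ring, C11 stands next to C4 and carries a hydrogen; C8 stands next to C11, and C7, next to C8, bears the cyano group, opposite the oxygen-bearing C4.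

In the product `[CH2:1]=[CH:6][C@H:9](C)[C@@H:11]1[CH:8]=[C:7](C#N)C=C[C:4]1=[O:10]` the chain has changed its point of attachment. C11-C9 forms and O10-C1 breaks. C4-O10 rises to a double bond, so that C4 becomes a carbonyl carbon, and C1-C6 rises to a double bond, which leaves a vinyl group on C9. C6-C9 drops to a single bond. C11 now holds four single bonds, among them one to hydrogen, and both C9 and C11 are stereocentres. One bond forms and one breaks in the same step.

At the saddle point six of the eight labelled atoms form a ring, in a boat shape, and a bond that changes lies outside that ring. The saddle point and the minima on both sides were optimised at B3LYP-D3(BJ)/def2-SVP in the gas phase; every other level enters as a single-point energy on those structures.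

Which way, and by how much, does each of the other levels shift the barrier? How high does the barrier then stand at each of them? And what reaction energy goes with it?

One convention comes before any energy: barriers are counted from the reactant at its lowest located minimum; unless something else is named they are given in electronic energy, in the gas phase, at B3LYP-D3(BJ)/def2-SVP.

The shifts come first, level by level. Set against B3LYP-D3(BJ)/def2-SVP, M06-2X/6-311+G(d,p)//B3LYP-D3(BJ)/def2-SVP raises the barrier, counted from the reactant at its lowest located minimum, by 6.0 kcal/mol, both in electronic energy in the gas phase. With the other basis set, set against B3LYP-D3(BJ)/def2-SVP, M06-2X/def2-TZVP//B3LYP-D3(BJ)/def2-SVP raises the barrier, counted from the reactant at its lowest located minimum, by 8.2 kcal/mol, both in electronic energy in the gas phase. Next, set against B3LYP-D3(BJ)/def2-SVP, PBE0-D3(BJ)/def2-TZVP//B3LYP-D3(BJ)/def2-SVP raises the barrier, counted from the reactant at its lowest located minimum, by 2.6 kcal/mol, both in electronic energy in the gas phase. Then, set against B3LYP-D3(BJ)/def2-SVP, ωB97X-D/6-311+G(d,p)//B3LYP-D3(BJ)/def2-SVP raises the barrier, counted from the reactant at its lowest located minimum, by 4.2 kcal/mol, both in electronic energy in the gas phase. Finally, set against B3LYP-D3(BJ)/def2-SVP, ωB97X-D/def2-SVP//B3LYP-D3(BJ)/def2-SVP raises the barrier, counted from the reactant at its lowest located minimum, by 8.2 kcal/mol, both in electronic energy in the gas phase.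

Now the heights themselves. The starting value is a 36.7 kcal/mol barrier in electronic energy above the reactant at its lowest located minimum at B3LYP-D3(BJ)/def2-SVP in the gas phase. The single points give a 42.7 kcal/mol barrier in electronic energy above the reactant at its lowest located minimum at M06-2X/6-311+G(d,p)//B3LYP-D3(BJ)/def2-SVP in the gas phase. On the same structures the calculation finds a 44.9 kcal/mol barrier in electronic energy above the reactant at its lowest located minimum at M06-2X/def2-TZVP//B3LYP-D3(BJ)/def2-SVP in the gas phase. Then comes a 39.3 kcal/mol barrier in electronic energy above the reactant at its lowest located minimum at PBE0-D3(BJ)/def2-TZVP//B3LYP-D3(BJ)/def2-SVP in the gas phase. The next entry is a 40.9 kcal/mol barrier in electronic energy above the reactant at its lowest located minimum at ωB97X-D/6-311+G(d,p)//B3LYP-D3(BJ)/def2-SVP in the gas phase. The series of barriers closes with a 44.9 kcal/mol barrier in electronic energy above the reactant at its lowest located minimum at ωB97X-D/def2-SVP//B3LYP-D3(BJ)/def2-SVP in the gas phase.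

The reaction energies are taken in the same order. The optimised minima yield a reaction energy in electronic energy between the separate, relaxed molecules of the two sides at B3LYP-D3(BJ)/def2-SVP in the gas phase that comes to 16.3 kcal/mol. The first single point has a reaction energy in electronic energy between the separate, relaxed molecules of the two sides at M06-2X/6-311+G(d,p)//B3LYP-D3(BJ)/def2-SVP in the gas phase that comes to 15.2 kcal/mol. After it stands a reaction energy in electronic energy between the separate, relaxed molecules of the two sides at M06-2X/def2-TZVP//B3LYP-D3(BJ)/def2-SVP in the gas phase that comes to 17.5 kcal/mol. There is also a reaction energy in electronic energy between the separate, relaxed molecules of the two sides at PBE0-D3(BJ)/def2-TZVP//B3LYP-D3(BJ)/def2-SVP in the gas phase that comes to 15.9 kcal/mol. The step further shows a reaction energy in electronic energy between the separate, relaxed molecules of the two sides at ωB97X-D/6-311+G(d,p)//B3LYP-D3(BJ)/def2-SVP in the gas phase that comes to 11.9 kcal/mol. The remaining entry is a reaction energy in electronic energy between the separate, relaxed molecules of the two sides at ωB97X-D/def2-SVP//B3LYP-D3(BJ)/def2-SVP in the gas phase that comes to 14.7 kcal/mol.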